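`O=[C:4]=[C:9](F)F.FC(F)(F)[C:5]#[CH:2]>>O=[C:4]1[C:9](F)(F)[CH:2]=[C:5]1C(F)(F)F`

`N#CC[C:9](CC#N)=[C:4]=O.FC(F)(F)[C:5]#[CH:2]>>N#CC[C:9]1(CC#N)[C:4](=O)[C:5](C(F)(F)F)=[CH:2]1`

As drawn, from left to right, either reaction is a [2+2] cycloaddition of a ketene with an alkyne to a cyclobutenone.

What stays the same in both: the alkyne, a terminal one with a hydrogen on C2 and a trifluoromethyl group on C5, and the ketene unit, where C4 carries the oxygen as a carbonyl and is double-bonded to C9. In both reactions two bonds form, C9-C2 and C4-C5. Nothing is drawn as breaking outright. C9-C4 drops to a single bond, and the triple bond C5-C2 ends up as a double bond. Mind the connectivity: C9 joins the alkyne carbon that has the hydrogen, and C4 joins the one with the trifluoromethyl group.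

The one thing changed is the substituent pair on C9. In the fluoro member, C9 carries two fluorine atoms. In the cyanomethyl member, C9 carries two cyanomethyl groups, each a methylene joined to C9 with a cyano group at its other end. The changed group therefore sits directly on a reacting atom: C9 gains the new bond to C2 and keeps both substituents.

Each product is a cyclobutenone, a four-membered all-carbon ring with a ketone in it. Going round the ring: C4 bears the carbonyl oxygen, C9 is now a saturated carbon with its two substituents, C2 keeps its hydrogen, and C5 keeps the trifluoromethyl group, with the ring double bond between C2 and C5.

The numbers compared are barriers at B3LYP-D3(BJ)/def2-SVP in the gas phase; a barrier means, for both members, the height above the separated molecules; two barriers that lie 1.0 kcal/mol or less apart count as too close to call; one set of geometries, from B3LYP-D3(BJ)/def2-SVP, serves both kinds of energy, and the harmonic frequencies come from there too; 298.15 K and 1 atm, ideal gas, are the conditions of the free energies; from two separated molecules a barrier in free energy also counts the free motion that is lost when the two move as one at the saddle point, which the electronic energy leaves out.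

In electronic energy, the fluoro member has a barrier of 7.5 kcal/mol and the cyanomethyl member one of 21.4 kcal/mol; between the two lies a gap of 13.9 kcal/mol, the fluoro member being the lower.

For the fluoro member the barrier in free energy is 18.3 kcal/mol, for the cyanomethyl member it is 33.0 kcal/mol, a gap of 14.7 kcal/mol with the fluoro member as the lower.

The barriers move by +10.8 kcal/mol for the fluoro member and by +11.6 kcal/mol for the cyanomethyl member between electronic energy and free energy; the gap between the two, counted as the cyanomethyl member's barrier less the fluoro member's, changes from +13.9 kcal/mol to +14.7 kcal/mol, by 0.8 kcal/mol.

For the 66 pairs counted in this class, which 59 reactions make up, barriers move by 11.6 kcal/mol in the median, gaps by 1.0 kcal/mol, each taken without its sign; in eight of ten pairs the gap moves by 1.9 kcal/mol at most; of the 57 pairs whose gap is called in electronic energy, the order in free energy is the same in 51, the reverse in none and too close to call in 6; the count takes in this pair too.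

Where a further pair of the class comes in, what the gap is in electronic energy serves as the estimate in free energy, and eight of ten stay within 1.9 kcal/mol of that; a barrier by itself moves by 11.6 kcal/mol in the median, at least twice as far as a gap (1.0 kcal/mol); what is counted is what the change of the kind of energy does to a pair's gap, not the error of the harmonic treatment.

For this pair the gap's move is 0.8 kcal/mol: within the 1.9 kcal/mol that covers eight cases of ten; the fluoro member has the lower barrier in electronic energy and in free energy alike: the order holds.

How often such an estimate holds was counted on some computed cases of the class; for further cases it may hold less often.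

With the geometries unchanged, a better level, ωB97M-V/def2-TZVP, gives electronic barriers of 13.0 kcal/mol for the fluoro member and 29.8 kcal/mol for the cyanomethyl member.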